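The methoxy group and the difluoromethyl group sit at the reacting atoms of the step on our board: `CO[C:9](=[CH2:3])[N-:6][N+:1]#[C:7]C(F)F>>CO[C:9]1=[N:6][N:1]=[C:7](C(F)F)[CH2:3]1`. C7 carries the difluoromethyl group and stands in a triple bond to N1, which bears the formal positive charge. N6 bears the formal negative charge and links N1 to C9. C9 carries the methoxy group and holds the methylene end, C3, by a double bond. So we have a chain of five atoms, with C3 at one end and C7 at the other. On the right those two ends are joined, and the drawing has a five-membered ring of C3, C9, N6, N1 and C7. C7-C3 forms. C9-C3 drops to a single bond, N1-C7 drops to a double bond, and N6-C9 rises to a double bond. The right side carries no formal charges.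

The step drawn here, read from left to right, is a 1,5-electrocyclisation of an N-vinyl nitrile imine.

We have the saddle point and the minima on both sides optimised at B3LYP-D3(BJ)/def2-SVP, and every other level here is a single point on those geometries. What does going to B3LYP-D3(BJ)/def2-TZVP do to the barrier for closing C7-C3? And what does going to PBE0-D3(BJ)/def2-SVP do? What reaction energy does each level give?

For all that comes, the level is B3LYP-D3(BJ)/def2-SVP in the gas phase, the energies are given in electronic energy and a barrier is counted from the reactant at its lowest located minimum, unless something else is named. We keep the functional and change the basis set: from B3LYP-D3(BJ)/def2-SVP to B3LYP-D3(BJ)/def2-TZVP//B3LYP-D3(BJ)/def2-SVP the barrier, counted from the reactant at its lowest located minimum, moves by 0.3 kcal/mol: the two values count as about the same; both barriers are in electronic energy in the gas phase. Now the basis set stays and the functional changes. From B3LYP-D3(BJ)/def2-SVP to PBE0-D3(BJ)/def2-SVP//B3LYP-D3(BJ)/def2-SVP the barrier, counted from the reactant at its lowest located minimum, moves by 0.3 kcal/mol: the two values count as about the same; both barriers are in electronic energy in the gas phase.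

For the closure of the ring itself, on the geometries optimised at B3LYP-D3(BJ)/def2-SVP, the saddle point's and those of the minima on both sides, the barrier in electronic energy above the reactant at its lowest located minimum in the gas phase comes to 13.2 kcal/mol at B3LYP-D3(BJ)/def2-SVP, 13.5 kcal/mol at B3LYP-D3(BJ)/def2-TZVP and 13.5 kcal/mol at PBE0-D3(BJ)/def2-SVP.

Now we set the closed ring against the open chain. At the level of the geometry we have a reaction energy of -49.7 kcal/mol at B3LYP-D3(BJ)/def2-SVP in the gas phase, in electronic energy, between the reactant and the product, each at its lowest located minimum. The first single point gives a reaction energy of -49.9 kcal/mol at B3LYP-D3(BJ)/def2-TZVP//B3LYP-D3(BJ)/def2-SVP in the gas phase, in electronic energy, between the reactant and the product, each at its lowest located minimum. The second single point gives a reaction energy of -55.1 kcal/mol at PBE0-D3(BJ)/def2-SVP//B3LYP-D3(BJ)/def2-SVP in the gas phase, in electronic energy, between the reactant and the product, each at its lowest located minimum. Outside that comparison, ωB97M-V/def2-TZVP, which benchmarks usually find more accurate, gives this step a reaction energy of -60.6 kcal/mol on the same geometries.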